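`[H]/[N:2]=[N:3]\C(C)(C)[C:6](C=O)=[CH2:8]`

Let us start with the bonds. C8-N3 forms, and that is the only new bond we have to draw. C6-C8 drops to a single bond, and the carbonyl group next to C6 ends up as an enolate oxygen on an exocyclic double bond from C6. Here is the whole step with its labels: `[H]/[N:2]=[N:3]\C(C)(C)[C:6](C=O)=[CH2:8]>>[H]/[N:2]=[N+:3]1\C(C)(C)/[C:6](=C\[O-])[CH2:8]1`.

We read the reactant `[H]/[N:2]=[N:3]\C(C)(C)[C:6](=[CH2:8])C=O` from left to right. N2 carries the hydrogen and is doubly bonded to N3. N3 is attached to the carbon with the two methyl groups, and that carbon is attached to C6. C6 holds the aldehyde group and the terminal methylene C8. N3 and C8 are thus linked through two atoms, so joining them closes a four-membered ring. In the product `[H]/[N:2]=[N+:3]1/[CH2:8]/[C:6](=C/[O-])C1(C)C` the ring nitrogen N3 has a formal positive charge and the oxygen a formal negative one, while N2 is still drawn doubly bonded to N3.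

What do we want to know? How high is the saddle point above the open-chain minimum, and how much does that number depend on the level at which we evaluate it? For the convention, the level is B3LYP-D3(BJ)/def2-SVP in the gas phase and the energies are given in electronic energy, unless something else is named; a barrier is counted from the minimum at the reactant end of the path. The saddle point and both minima were optimised at that level, and the other levels are single points on those structures.

We take the shifts before the barriers. For the dispersion term alone, at B3LYP-D3(BJ)/def2-SVP, in electronic energy, the D3(BJ) dispersion term moves the barrier, counted from the minimum at the reactant end of the path, by 0.6 kcal/mol, which counts as about the same. Then we change to the other named level, where, set against B3LYP-D3(BJ)/def2-SVP, M06-2X/def2-TZVP//B3LYP-D3(BJ)/def2-SVP raises the barrier, counted from the minimum at the reactant end of the path, by 5.6 kcal/mol, both in electronic energy in the gas phase.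

Now the barriers themselves, in the same order of levels: with the saddle point and the minima on both sides kept as optimised at B3LYP-D3(BJ)/def2-SVP, the barrier in electronic energy above the minimum at the reactant end of the path in the gas phase comes to 40.6 kcal/mol at B3LYP-D3(BJ)/def2-SVP, 40.0 kcal/mol at B3LYP/def2-SVP and 46.2 kcal/mol at M06-2X/def2-TZVP.

What about the far end of the path, the ring with its separated charges? At the geometry's own level we get a 35.5 kcal/mol reaction energy in electronic energy between the minima at the two ends of the path at B3LYP-D3(BJ)/def2-SVP in the gas phase. Leaving the dispersion term out, we have a 34.6 kcal/mol reaction energy in electronic energy between the minima at the two ends of the path at B3LYP/def2-SVP//B3LYP-D3(BJ)/def2-SVP in the gas phase. The last entry on our board is a 41.4 kcal/mol reaction energy in electronic energy between the minima at the two ends of the path at M06-2X/def2-TZVP//B3LYP-D3(BJ)/def2-SVP in the gas phase.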